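On the drawn structures, the partner `C[C:8]#[N+:6][N-:2]c1ccccc1` is the same in both reactions: a methyl group on C8, a phenyl group on N2, and N6 between them. The partner with the triple bond is `C[C:9]#[C:1]SC` in one reaction and `C[C:9]#[C:1]C(F)(F)F` in the other. Each of these has a methyl group on C9. The one change is the group on C1: a methylthio group in one member, a trifluoromethyl group in the other. The methylthio reaction reads `C[C:8]#[N+:6][N-:2]c1ccccc1.CS[C:1]#[C:9]C>>CS[c:1]1[c:8](C)[n:6][n:2](-c2ccccc2)[c:9]1C`. Two bonds form, C8-C1 and N2-C9, so a ring closes. The changed group sits directly on an atom that gains a bond, and its neighbour C9 gains the other one.

From the structures, the forecaster reasoned that the interaction between the filled orbital of the dipole and the empty orbital of the alkyne would control the barrier. A more electron-poor alkyne should then come with a smaller barrier. The trifluoromethyl group was expected to pull the empty orbital of the alkyne down and, probably mistakenly, to make C1 the more electrophilic site, which in such an alkyne is normally the far carbon, C9. The methylthio group was expected to push lone-pair electrons into the triple bond and to widen the orbital gap that mattered. The forecaster concluded that the trifluoromethyl member would have the clearly lower barrier.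

Barriers are counted from the complex of the two partners; unless something else is named they are given in electronic energy, in the gas phase, at ωB97M-V/def2-TZVP//B3LYP-D3(BJ)/def2-SVP. The blind forecast that the trifluoromethyl member would have the lower barrier holds: the barrier in electronic energy above the complex of the two partners at ωB97M-V/def2-TZVP//B3LYP-D3(BJ)/def2-SVP in the gas phase for the methylthio member, 14.2 kcal/mol, is higher than that for the trifluoromethyl member, 10.7 kcal/mol. On the size of the gap, the blind forecast of 2.5 kcal/mol for the gap by which the trifluoromethyl member would lie below the other, both barriers taken in electronic energy above the complex of the two partners at ωB97M-V/def2-TZVP//B3LYP-D3(BJ)/def2-SVP in the gas phase, came out 1.0 kcal/mol too small, which counts as a hit. Going from the trifluoromethyl group to the methylthio group on C1, the barrier in electronic energy above the complex of the two partners at ωB97M-V/def2-TZVP//B3LYP-D3(BJ)/def2-SVP in the gas phase of the methylthio member lies 3.5 kcal/mol above that of the trifluoromethyl member.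

Now the transition states. The bond to look at is C8-C1, which ends on the carbon carrying the changed group. Its partner N2-C9 ends on C9. Bond orders are Wiberg bond orders in the IAO basis, at B3LYP-D3(BJ)/def2-SVP. C8-C1 and N2-C9 are about equally far along at the transition state of the trifluoromethyl member. C8-C1 and N2-C9 are about equally far along at the transition state of the methylthio member. Set side by side, the two members are about the same in the C8-C1 distance, the N2-C9 distance, the mean share of their change in bond order that the two forming bonds have made and the synchronicity, all at the transition state. On the position of the saddle point along the path, the transition state is early in both members.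

The methylthio member ends at `CSc1c(C)nn(-c2ccccc2)c1C`, the trifluoromethyl member at `Cc1nn(-c2ccccc2)c(C)c1C(F)(F)F`, each with the ring closed. For where the step ends, the reaction energy in electronic energy between the minima at the two ends of the path at ωB97M-V/def2-TZVP//B3LYP-D3(BJ)/def2-SVP in the gas phase for the methylthio member, -100.0 kcal/mol, is higher than that for the trifluoromethyl member, -104.8 kcal/mol.

Two more barriers can be set beside the ones above. The methylthio member shows a 13.1 kcal/mol barrier in electronic energy above the complex of the two partners at B3LYP-D3(BJ)/def2-SVP in the gas phase for the methylthio member. The trifluoromethyl member shows a 9.8 kcal/mol barrier in electronic energy above the complex of the two partners at B3LYP-D3(BJ)/def2-SVP in the gas phase for the trifluoromethyl member.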